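How high is the barrier for this step, and what does its transition state look like?

Let us begin with what the forecaster could see: the structures, the bonds that change, the level and the medium. It could see no energy, no length, no charge and no other number of the calculation. Here is the step as drawn: `O=C1CC[N+:2](=[CH2:5])[N-:6]1.c1cncc(C[C:8]#[CH:9])c1>>O=C1CC[N:2]2[CH2:5][CH:9]=[C:8](Cc3cccnc3)[N:6]12`. As drawn, from left to right, this step is a 1,3-dipolar cycloaddition of an azomethine imine to an alkyne. Partner A is `[CH2:5]=[N+:2]1CCC(=O)[N-:6]1`, which bears N2, C5 and N6, and partner B is `[CH:9]#[C:8]Cc1cccnc1`, which bears C8 and C9.

Read the structures slowly before reasoning about them. In partner A, N2 and N6 are bonded to each other in a five-membered ring that also holds a carbonyl group and two methylene groups. N2 carries the formal positive charge and a double bond to the methylene carbon C5, and N6 carries the formal negative charge. In partner B, C9 is the terminal alkyne carbon with its hydrogen, and C8 holds a methylene group leading to a pyridine ring. Two bonds form, C5-C9 and N6-C8. C5-N2 drops to a single bond. C9-C8 is drawn triple in partner B and double in the product. The product holds a new five-membered ring fused to the old one.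

Now follow the forecaster's reasoning. The forecaster judged the alkyne neither strongly donating nor accepting, and it expected a barrier typical of an unactivated alkyne. To the forecaster, C5 was a strongly electrophilic iminium carbon and C9 the open end of the alkyne, so C5-C9 should be the shorter forming bond. The forecaster thought that N6-C8 would form later and be longer, with a delocalized lone pair on N6 meeting the substituted carbon C8. The forecaster pictured a triple bond only partly rehybridized and two new bonds still long, and it concluded that the transition state should be central.

That is as far as the drawing could carry anyone, so let us open the calculation. A word on energies: unless something else is named, an energy here is an electronic energy at ωB97X-D/def2-TZVP on geometries from B3LYP-D3(BJ)/def2-SVP in the gas phase and a barrier is counted from the complex of the two partners. The climb comes out as a 17.0 kcal/mol barrier in electronic energy above the complex of the two partners at ωB97X-D/def2-TZVP//B3LYP-D3(BJ)/def2-SVP in the gas phase. The blind forecast of 19.0 kcal/mol for the barrier in electronic energy above the complex of the two partners at ωB97X-D/def2-TZVP//B3LYP-D3(BJ)/def2-SVP in the gas phase came out 2.0 kcal/mol too high, which counts as a hit. Over the whole step the calculation reports a reaction energy of -52.6 kcal/mol in electronic energy between the minima at the two ends of the path at ωB97X-D/def2-TZVP//B3LYP-D3(BJ)/def2-SVP in the gas phase. For the frontier orbitals of the two partners, the gap from the HOMO of partner A to the LUMO of partner B at B3LYP-D3(BJ)/def2-SVP, 5.3 eV, and the gap from the HOMO of partner B to the LUMO of partner A at B3LYP-D3(BJ)/def2-SVP, 5.2 eV, are about the same.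

Next, look at the saddle point itself, which has a single imaginary frequency of 387i cm-1. Its geometry shows C5-C9 measuring 2.13 Å at the transition state; the forecast of 2.20 Å for C5-C9 came out 0.07 Å too long, which counts as a hit. On the nitrogen side the optimised structure shows N6-C8 measuring 2.43 Å. The forecast of 2.45 Å for N6-C8 came out 0.02 Å too long, which counts as a hit. For comparison, the finished ring has C5-C9 measuring 1.51 Å at the product end of the path and N6-C8 measuring 1.40 Å.

Lengths are one measure, and bond orders give us another. Bond orders are Wiberg bond orders in the IAO basis and charges are IAO charges, at B3LYP-D3(BJ)/def2-SVP. The two new bonds appear with C5-C9 with a bond order of 0.37 at the transition state and N6-C8 with a bond order of 0.20. The two bonds of the partners stand at C5-N2 with a bond order of 1.39 and C9-C8 with a bond order of 2.50. In the motion across the saddle point, C5-C9 makes up 76% of the stretching of the two forming bonds in the imaginary mode. C5-C9 has made 36% of its change in bond order at the transition state, and N6-C8 has made 19% of its change in bond order. The two forming bonds have made 27% of their change in bond order on average. The blind forecast that the transition state would be central does not hold: this is an early transition state.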